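`CO[Si](OC)(OC)[C@@H:8]([C:1]#[CH:9])[O:2][CH:4]=[CH2:3]`

Let us start with the bonds. C3-C9 forms, and O2-C8 breaks. Those are the only two connections that change outright; everything else is a reshuffling of bond order along the chain between them. Here is the labelled starting material, `CO[Si](OC)(OC)[C@@H:8]([C:1]#[CH:9])[O:2][CH:4]=[CH2:3]`. C8 carries the trimethoxysilyl group, the alkyne carbon C1 and the ether oxygen O2. O2 is tied to the vinyl carbon C4, and C4 to the methylene end C3. At the other end, C1 is triply bonded to the terminal carbon C9.

Now we walk round. C4-O2 rises to a double bond, which gives the aldehyde. C3-C4 drops to a single bond. C8-C1 rises to a double bond. C1-C9 is drawn triple on the left and double on the right, so C8, C1 and C9 become the allene of `CO[Si](OC)(OC)[CH:8]=[C:1]=[CH:9][CH2:3][CH:4]=[O:2]`. We count the reacting atoms at the saddle point, C3, C4, O2, C8, C1, C9: they form a ring of six atoms there.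

What do we want to know? How high is the barrier, what does the step release, and how does the answer depend on the level we pick for the energy? We need a convention here: the level is B3LYP-D3(BJ)/def2-SVP in the gas phase and the energies are given in electronic energy, unless something else is named; a barrier is counted from the reactant at its lowest located minimum. The saddle point and the minima on both sides are optimised at that level, and every other level is a single point on those geometries.

For the climb we get a barrier in electronic energy above the reactant at its lowest located minimum at B3LYP-D3(BJ)/def2-SVP in the gas phase that comes to 24.6 kcal/mol. Across the whole step the computation yields a reaction energy in electronic energy between the separate, relaxed molecules of the two sides at B3LYP-D3(BJ)/def2-SVP in the gas phase that comes to -29.5 kcal/mol.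

We stay with the related levels to begin with. The next entry on our board is a barrier in electronic energy above the reactant at its lowest located minimum at B3LYP/6-31G(d)//B3LYP-D3(BJ)/def2-SVP in the gas phase that comes to 25.2 kcal/mol. Against the geometry's own level, in electronic energy in the gas phase, the change from B3LYP-D3(BJ)/def2-SVP to B3LYP/6-31G(d)//B3LYP-D3(BJ)/def2-SVP moves the barrier, counted from the reactant at its lowest located minimum, by 0.7 kcal/mol, which counts as about the same. With the triple-zeta basis set we find a barrier in electronic energy above the reactant at its lowest located minimum at B3LYP-D3(BJ)/def2-TZVP//B3LYP-D3(BJ)/def2-SVP in the gas phase that comes to 23.6 kcal/mol. Here, in electronic energy in the gas phase, the change from B3LYP-D3(BJ)/def2-SVP to B3LYP-D3(BJ)/def2-TZVP//B3LYP-D3(BJ)/def2-SVP moves the barrier, counted from the reactant at its lowest located minimum, by 1.0 kcal/mol, which counts as about the same.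

Next we change the functional's name and keep the basis set of the geometry. In electronic energy in the gas phase, the change from B3LYP-D3(BJ)/def2-SVP to PBE0-D3(BJ)/def2-SVP//B3LYP-D3(BJ)/def2-SVP raises the barrier, counted from the reactant at its lowest located minimum, by 2.6 kcal/mol.

What remains is the pair of levels of the third family. One of them has a barrier in electronic energy above the reactant at its lowest located minimum at M06-2X/6-311+G(d,p)//B3LYP-D3(BJ)/def2-SVP in the gas phase that comes to 30.8 kcal/mol. Set beside our starting value, in electronic energy in the gas phase, the change from B3LYP-D3(BJ)/def2-SVP to M06-2X/6-311+G(d,p)//B3LYP-D3(BJ)/def2-SVP raises the barrier, counted from the reactant at its lowest located minimum, by 6.3 kcal/mol. For its partner, in electronic energy in the gas phase, the change from B3LYP-D3(BJ)/def2-SVP to M06-2X/def2-TZVP//B3LYP-D3(BJ)/def2-SVP raises the barrier, counted from the reactant at its lowest located minimum, by 6.7 kcal/mol.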